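Notes to self on this step. The forecaster could see the structures, the bonds that change, the level and the medium, and what was asked; it could see no number from the calculation. So start where it started, with the drawing: `C[c:11]1[n:1][n:8][cH:3][n:9][n:6]1.CS[C:2](C)=[CH2:10]>>CS[C@:2]1(C)[C@@H:3]2[N:8]=[N:1][C@@:11](C)([N:6]=[N:9]2)[CH2:10]1`.

As drawn, from left to right, this step is a Diels-Alder reaction of an azine with an alkene.

Partner A is `C[c:11]1[n:1][n:8][cH:3][n:9][n:6]1`, which bears N1, C3, N6, N8, N9 and C11, and partner B is `[CH2:10]=[C:2](C)SC`, which bears C2 and C10.

Reading the drawing first. Partner A is a six-membered ring of four nitrogens and two carbons. C11 carries a methyl group and C3 carries a hydrogen. Partner B has a terminal methylene, C10, doubly bonded to C2, and C2 carries a methyl group and a methylthio group. C11-C10 and C3-C2 are the two bonds that form, so the ring gets bridged across C11 and C3. The drawn product has N1-N8 and N6-N9 as double bonds, and C2-C10 drops to a single bond.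

Now the forecast. The forecaster reasoned that the sulfur lone pair would make C10 the nucleophilic end of the alkene. It expected C11-C10 to sit near a typical forming-bond distance at the transition state. The forecaster expected C3-C2 to stay noticeably stretched beyond that because C2 would collect positive character as C10 gave density away. For the barrier, the forecaster reasoned that partner A would be a modest acceptor with only a methyl group on its ring, while partner B should be a good donor. It expected a favorable orbital gap. It thought the ordering of the two partners would still add to the barrier. The forecaster concluded that the transition state would be early because the bonding would sit mostly in one bond and the total would stand well short of the product.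

Now the calculation, geometry first. The path ends with C11-C10 measuring 1.55 Å at the product end of the path and passes the saddle point with C11-C10 measuring 1.99 Å at the transition state. The forecast of 2.15 Å for C11-C10 was 0.16 Å too long. The other new bond comes out with C3-C2 measuring 1.57 Å at the product end of the path, and the saddle point has C3-C2 measuring 2.32 Å at the transition state. The forecast of 2.78 Å for C3-C2 was 0.46 Å too long.

Next, the electronic side of that same structure. Charges are IAO charges and bond orders are Wiberg bond orders in the IAO basis, at B3LYP-D3(BJ)/def2-SVP. The saddle point carries a C11-C10 bond order of 0.48 at the transition state and a C3-C2 bond order of 0.27. C11-C10 has made 51% of its change in bond order, and C3-C2 has made 29% of its change in bond order. On average the two forming bonds stand at 40% of their change in bond order, with a synchronicity of 0.73 at the transition state. The blind forecast that the transition state would be early does not hold: the saddle point is central.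

The ring of partner A deserves a look as well. Its nitrogen pairs show an N6-N9 bond order of 1.58 at the transition state and an N1-N8 bond order of 1.60. Around C11 the computed structure has a C11-N6 bond order of 1.17 and a C11-N1 bond order of 1.17. As for charge between the molecules, partner B has given up 0.21 e of charge at the transition state, and partner A has taken up 0.21 e of charge at the transition state.

Energies come last in these notes. What follows is free energy (harmonic, 1 atm) at ωB97M-V/def2-TZVP on geometries from B3LYP-D3(BJ)/def2-SVP in the gas phase wherever nothing else is named, with each barrier counted from the complex of the two partners. On the frontier orbitals, the gap from the HOMO of partner B to the LUMO of partner A at B3LYP-D3(BJ)/def2-SVP, 2.8 eV, is smaller than the gap from the HOMO of partner A to the LUMO of partner B at B3LYP-D3(BJ)/def2-SVP, 6.9 eV. Then the cost of reshaping the two molecules: the electronic distortion energy of partner A at B3LYP-D3(BJ)/def2-SVP in the gas phase, 23.1 kcal/mol, is larger than that of partner B, 12.6 kcal/mol. The 23.1 kcal/mol of electronic energy to distort partner A, the 12.6 kcal/mol of electronic energy to distort partner B and the electronic interaction energy of -25.4 kcal/mol between them add up to the barrier of 10.3 kcal/mol in electronic energy above the separated molecules at B3LYP-D3(BJ)/def2-SVP in the gas phase. The whole step carries a -7.0 kcal/mol reaction energy in free energy (harmonic, 1 atm) between the minima at the two ends of the path at ωB97M-V/def2-TZVP//B3LYP-D3(BJ)/def2-SVP in the gas phase. The climb itself comes out as a barrier in free energy (harmonic, 1 atm) above the complex of the two partners at ωB97M-V/def2-TZVP//B3LYP-D3(BJ)/def2-SVP in the gas phase that comes to 26.8 kcal/mol. The blind forecast of 18.0 kcal/mol for the barrier in free energy (harmonic, 1 atm) above the complex of the two partners at ωB97M-V/def2-TZVP//B3LYP-D3(BJ)/def2-SVP in the gas phase was 8.8 kcal/mol too low.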